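A: Start at the reactant end, with every bond still as drawn. The molecule is `C[N:3](C[CH:6]=[CH2:4])[C:2](=O)O`. N3 carries a methyl group, the carboxyl carbon C2, and a methylene group that leads on to the alkene carbons C6 and C4.

B: And the product?

A: It is `C[N:3]1C[CH:6]1[CH2:4][C:2](=O)O`. N3 now sits in a ring of three atoms with C6 and the methylene carbon. The carboxyl group stands on C4, outside that ring.

B: Then list the changes. C2-C4 forms and N3-C6 forms. N3-C2 breaks. C6-C4 drops to a single bond.

A: Yes. The four reacting atoms, C2, N3, C6 and C4, make a ring of four atoms at the transition state. The carboxyl carbon passes from nitrogen to the terminal alkene carbon while nitrogen takes the inner one.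

B: That leaves open questions. How high is the barrier? Where on the path does the transition state lie? And does the carboxyl carbon let go of nitrogen as it takes hold of C4, or is there an order?

A: Two conventions are needed for that. On energies, what follows is electronic energy at B3LYP-D3(BJ)/def2-SVP in the gas phase wherever nothing else is named, with each barrier counted from the minimum at the reactant end of the path. On bonding, bond orders are Wiberg bond orders in the IAO basis and charges are IAO charges.

B: Fine. Pick a point on the climb. I want to see the distances from C2 to C4 and from N3 to C6, and what remains of the bond that must go.

A: In the calculation, at 26% of the stretch of the path in which the bonds change the electronic energy at B3LYP-D3(BJ)/def2-SVP in the gas phase is 55.8 kcal/mol above the minimum at the reactant end of the path, with C2-C4 at 2.22 Å (bond order 0.12), N3-C6 at 2.03 Å (0.11), N3-C2 at 1.46 Å (0.93).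

B: Now the top. Where is it?

A: On the computed path, the transition state lies at 46% of the stretch of the path in which the bonds change.

B: And its height?

A: The path's own summit corresponds to a barrier of 75.5 kcal/mol in electronic energy above the minimum at the reactant end of the path at B3LYP-D3(BJ)/def2-SVP in the gas phase. A single-point energy on the same geometries yields a barrier of 74.0 kcal/mol in electronic energy above the minimum at the reactant end of the path at ωB97M-V/def2-TZVP//B3LYP-D3(BJ)/def2-SVP in the gas phase.

B: My third question concerned the two bonds at C2, the one that forms and the one that breaks. Is there a sequence?

A: There is: along the path C2-C4 changes before N3-C2.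

B: Is there any resting place between those two events?

A: As for the profile, the path has a single stage.

B: Then go to the product end of the stretch. What to look at there is the small ring at N3, the new link from C4 to the carboxyl carbon, and the separation of N3 from C2.

A: The optimised path shows that at 100% of the stretch of the path in which the bonds change the electronic energy at B3LYP-D3(BJ)/def2-SVP in the gas phase is 39.8 kcal/mol above the minimum at the reactant end of the path, with C2-C4 at 1.54 Å (bond order 0.93), N3-C6 at 1.44 Å (0.96), N3-C2 at 2.14 Å (0.13).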